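A forecaster working blind could see the structures, the bonds that change, the level and the medium; it could see no number of the calculation. The step in question is `COC(=O)[C@H]1[C@H](C(F)(F)F)[C@H:8]2[CH:1]=[N:6][C@@H:2]1[N:5]=[N:9]2>>COC(=O)[C@H]1[C@H](C(F)(F)F)[CH:8]=[CH:1][N:6]=[CH:2]1.[N:9]#[N:5]`. The step drawn here, read from left to right, is a retro-Diels-Alder loss of dinitrogen from the bicyclic adduct of an azine and an alkene.

The reactant is built on a six-membered ring that contains one nitrogen atom, and neighbouring saturated carbons of that ring carry an ester group and a trifluoromethyl group. C8 stands next to the carbon with the trifluoromethyl group, and C2 stands next to the carbon with the ester group. C1 and N6 are joined by a double bond, and C1 is bonded to C8 while N6 is bonded to C2. Two doubly bonded nitrogens, N5 and N9, bridge the ring: N9 is bonded to C8, and N5 is bonded to C2. Read from left to right, C8-N9 and N5-C2 break and the two bridge nitrogens leave as dinitrogen. In the ring that remains, C8-C1 rises to a double bond, C2-N6 rises to a double bond and N6-C1 drops to a single bond. N9-N5 rises to a triple bond in the dinitrogen.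

From these structures the forecaster reasoned that the products should be much more stable than the reactant. The forecaster concluded that the transition state should be early. The forecaster reasoned that N6 should support charge building at C2 as N5 departs. C8 was thought to have less such stabilization. The two bridge bonds were therefore expected to differ in length at the transition state, with C8-N9 the longer. The barrier was expected to stay well below that of a stepwise bond-breaking path.

The calculation locates a saddle point with a single imaginary frequency of 505i cm-1, and the path has a single stage. The optimised structures have C8-N9 measuring 1.51 Å at the reactant end of the path and C8-N9 measuring 1.88 Å at the transition state. The forecast of 2.10 Å for C8-N9 came out 0.22 Å too long. The other bridge bond has N5-C2 measuring 1.51 Å at the reactant end of the path and N5-C2 measuring 1.78 Å at the transition state. The forecast of 1.95 Å for N5-C2 came out 0.17 Å too long. C8-N9 at the transition state, 1.88 Å, is longer than N5-C2, 1.78 Å. As for the motion of the atoms at the saddle point, C8-N9 makes up 57% of the stretching of the two breaking bonds in the imaginary mode, and N5-C2 makes up 43% of the stretching of the two breaking bonds in the imaginary mode.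

The charges are IAO charges and the bond orders are of Wiberg's kind, in the IAO basis, at B3LYP-D3(BJ)/def2-SVP. The two breaking bonds carry a bond order of 0.55 for C8-N9 at the transition state and a bond order of 0.60 for N5-C2. Around the ring, the saddle point has a bond order of 1.25 for C8-C1, a bond order of 1.27 for C2-N6 and a bond order of 1.58 for N6-C1. Within the departing nitrogen pair stands a bond order of 2.35 for N9-N5. How far have the breaking bonds travelled? C8-N9 has covered 41% of the way to its product bond order, and N5-C2 has covered 36% of the way to its product bond order. On average the two breaking bonds stand at 39% of their change in bond order, and the blind forecast that the transition state would be early holds: the transition state is early.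

Energy comes next. Unless the sentence names something else, read every energy as free energy (low modes after Grimme, 1 M) at ωB97X-D/def2-TZVP on geometries from B3LYP-D3(BJ)/def2-SVP in the gas phase and every barrier as measured from the reactant at its lowest located minimum. The overall balance of the step is a reaction energy of -48.4 kcal/mol at ωB97X-D/def2-TZVP//B3LYP-D3(BJ)/def2-SVP in the gas phase, in free energy (low modes after Grimme, 1 M), between the separate, relaxed molecules of the two sides. For the climb to the saddle point, on the geometries optimised at B3LYP-D3(BJ)/def2-SVP, the saddle point's and those of the minima on both sides, the barrier in free energy (low modes after Grimme, 1 M) above the reactant at its lowest located minimum in the gas phase comes to 5.5 kcal/mol at B3LYP-D3(BJ)/def2-SVP, 7.7 kcal/mol at M06-2X/def2-TZVP, 9.3 kcal/mol at PBE0-D3(BJ)/def2-SVP, 10.6 kcal/mol at ωB97X-D/def2-SVP and 9.4 kcal/mol at ωB97X-D/def2-TZVP. The blind forecast of 23.0 kcal/mol for the barrier in free energy (low modes after Grimme, 1 M) above the reactant at its lowest located minimum at ωB97X-D/def2-TZVP//B3LYP-D3(BJ)/def2-SVP in the gas phase came out 13.6 kcal/mol too high.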